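`C[S@@:6](=O)c1cc(F)cc(F)c1.C1CC1[C:2](=[O:3])[O:7][OH:8]`

Trust nothing yet and start with the bonds: S6-O8 and H8-O3 have to be made, O8-H8 and O8-O7 have to be broken, in the step drawn as `C[S@@:6](=O)c1cc(F)cc(F)c1.C1CC1[C:2](=[O:3])[O:7][OH:8]>>C[S:6](=O)(c1cc(F)cc(F)c1)=[O:8].C1CC1[C:2]([OH:3])=[O:7]`. The step drawn here, read from left to right, is an oxidation of a sulfoxide to a sulfone by a peracid. The barrier is computed for the neutral sulfoxide and the neutral peracid in the gas phase, so it gives no rate, and this step alone does not show how a sulfoxide compares with its sulfide.

Check the drawing atom by atom. In the sulfoxide, S6 carries a methyl group, one oxygen and a benzene ring with two fluorine atoms. In the peracid, C2 carries a three-membered carbon ring, the doubly bonded O3 and the singly bonded O7; O7 carries O8, and O8 carries H8. On the right of the arrow, O8 stands on S6 as the second oxygen of the sulfone, and the former H8 stands on O3 of the carboxylic acid. Two further bonds are touched by that bookkeeping: O7-C2 rises to a double bond and C2-O3 drops to a single bond. So O8 and H8 both leave the peracid's chain, and they go to different atoms.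

The drawing ends here; the calculation takes over. Here the level is B3LYP-D3(BJ)/def2-SVP in the gas phase, energies are told in electronic energy and a barrier is measured from the complex of the two partners, save where something else is named. Charges are IAO charges and bond orders are Wiberg bond orders in the IAO basis.

O8 is the one atom with three bonds in play: S6-O8, O8-H8 and O8-O7. On the climb, what are the distances around O8? 24% of the way along the stretch of the path in which the bonds change, the electronic energy at B3LYP-D3(BJ)/def2-SVP in the gas phase lies 13.8 kcal/mol above the complex of the two partners; S6-O8 measures 2.23 Å (bond order 0.20), H8-O3 measures 1.67 Å (0.13), O8-H8 measures 1.00 Å (0.73), O8-O7 measures 1.64 Å (0.71).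

The bond to watch now is O8-O7. Where does the transition state lie? The transition state comes at 41% of the stretch of the path in which the bonds change. Measured by bond order, how far along is it? The four forming and breaking bonds have made 25% of their change in bond order at the transition state, on average: by that measure (under 40% early, over 60% late) it is early; where it lies on the way, in per cent of the stretch, is another measure. At that point, which has moved further, O8-O7 or S6-O8? O8-O7 is further along than S6-O8 at the transition state. And O8-O7 against O8-H8? At the transition state, O8-O7 is further along than O8-H8.

How high does the transition state stand? The climb comes out as a barrier of 15.8 kcal/mol above the complex of the two partners, in electronic energy at B3LYP-D3(BJ)/def2-SVP in the gas phase. Next comes a barrier of 24.7 kcal/mol above the complex of the two partners, in electronic energy at ωB97M-V/def2-TZVP//B3LYP-D3(BJ)/def2-SVP in the gas phase.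

Do the four bonds change together or one after the other? Along the path O8-O7 changes before S6-O8, and along the path H8-O3 lags behind S6-O8. What of H8, which has to pass from O8 to O3? Along the path H8-O3 and O8-H8 change together. The path runs in one stage.

Has H8 reached O3 at the next point? 73% of the way along the stretch of the path in which the bonds change, the electronic energy at B3LYP-D3(BJ)/def2-SVP in the gas phase lies 7.9 kcal/mol above the complex of the two partners; S6-O8 measures 1.81 Å (bond order 0.68), H8-O3 measures 1.52 Å (0.25), O8-H8 measures 1.08 Å (0.61), O8-O7 measures 2.11 Å (0.18). The point at 73% of that stretch is not the path's end: its energy stands 68.3 kcal/mol above the minimum at the product end of the path. The calculation gives a -60.4 kcal/mol reaction energy between the minima at the two ends of the path, in electronic energy at B3LYP-D3(BJ)/def2-SVP in the gas phase. A basis as small as def2-SVP describes oxidised sulfur poorly. B3LYP-D3(BJ)/def2-SVP puts this step's reaction energy too high: on the same geometries ωB97M-V/def2-TZVP gives -74.9 kcal/mol.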